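In the step below, what does it cost to trade one carbon-oxygen bond for one carbon-carbon bond? The reaction as drawn is `C(Nc1cccc(C#C)c1)c1c[cH:5][c:2]([cH:3][c:6]1[O:10][CH2:8][CH:9]=[CH2:4])[N+]([O-])=O>>c1cc(cc(c1)C#C)NCC1[C:6](=[O:10])[C@H:3]([C:2]([N+](=O)[O-])=[CH:5]C=1)[CH2:4][CH:9]=[CH2:8]`. The drawing shows the Claisen rearrangement of an allyl aryl ether.

Read off the two sides, two bonds are at issue: C3-C4 forms and O10-C8 breaks. In the reactant O10 stands on the ring atom C6 and bears a chain of three carbons, C8, C9 and C4, with the double bond between C9 and C4. C3 is a ring carbon with one hydrogen, bonded to C6 and to C2, and C2 bears the nitro group. The other ring neighbour of C6 bears a methylene group, and that methylene is bonded to a nitrogen on a second benzene ring with an alkyne on it. In the product C3 bears its hydrogen and the chain through C4, C6-O10 becomes a double bond, C8-C9 rises to a double bond and C9-C4 drops to a single bond. In the ring, C3-C6 and C2-C3 drop to single bonds and C5-C2 rises to a double bond.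

What has to be known next? How long are the two reacting bonds in the structures on either side, and how long at the saddle point? The optimised structures have an O10-C8 length of 1.43 Å at the path's reactant end and C3-C4 at 1.56 Å at the path's end. The saddle point itself has 2.16 Å for C3-C4 and 2.09 Å for O10-C8 in the transition state.

How much bonding do those two contacts retain? For that question, the bond orders are Wiberg values, by GFN2-xTB. The computation gives C3-C4 with a bond order of 0.35 in the transition structure and O10-C8 with a bond order of 0.32.

And the other bonds named above? Along the chain the same structure shows C8-C9 with a bond order of 1.48 and C9-C4 with a bond order of 1.46. At the oxygen and the ring carbon next to it there is C6-O10 with a bond order of 1.45 and C3-C6 with a bond order of 1.20. Around the nitro-bearing carbon there is C2-C3 with a bond order of 1.24 and C5-C2 with a bond order of 1.50.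

What remains is the price. Both energies and geometries were produced by OrbMol v2 (a neural network potential). From here on, energies are gas-phase electronic energy, measured from the path's first minimum, unless noted. This step has a barrier of 38.3 kcal/mol. One starting conformer lies behind the barrier.

And what is the balance between the two sides? The calculation finds a reaction energy that comes to 9.2 kcal/mol from the first minimum to the last. The potential was built to copy ωB97M-V/def2-TZVPD. To match DFT on similar steps, the energy of the saddle point was lowered by three tenths of a kcal/mol.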